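Start with what you can read off the drawing: `C[CH2:5][OH:9].FC(F)[C:2](c1ccccc1Cl)=[O:7]>>C[CH:5]=[O:9].FC(F)[C@H:2](c1ccccc1Cl)[OH:7]`. Which groups sit on the reacting atoms? C2 carries the carbonyl oxygen O7, a difluoromethyl group and the 2-chlorophenyl ring. In ethanol, C5 carries H5 and the oxygen O9, and O9 carries H9. Which bonds change? H5-C5 breaks and H5-C2 forms; O9-H9 breaks and H9-O7 forms, all in the same step.

Now the one change. You have `[O:7]=[C:2](c1ccccc1Cl)C(F)F` in the 2-chlorophenyl member and `N#Cc1cccc([C:2](=[O:7])C(F)F)c1` in the 3-cyanophenyl member. The aryl group varies, and it sits directly on C2, an atom that gains a bond. The chlorine stands on the ring carbon next to the one bonded to C2, while the cyano group stands one ring carbon beyond that.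

What would you expect from the structures alone? The forecaster reasoned that the barrier would be governed mainly by how electrophilic C2 was. The forecaster reasoned that a meta cyano group would pull electron density from the ring and from C2. The forecaster judged that an ortho chlorine would have a weaker net pull. It expected the further effects of the ortho position to cancel roughly. The forecaster concluded that the 3-cyanophenyl ketone would have the lower barrier, and it guessed a size for the gap.

Unless something else is named, an energy here is an electronic energy at ωB97M-V/def2-TZVP on geometries from B3LYP-D3(BJ)/def2-SVP in the gas phase and a barrier is counted from the separated molecules. The blind forecast that the 3-cyanophenyl member would have the lower barrier does not hold: the barrier in electronic energy above the separated molecules at ωB97M-V/def2-TZVP//B3LYP-D3(BJ)/def2-SVP in the gas phase for the 3-cyanophenyl member, 26.4 kcal/mol, is higher than that for the 2-chlorophenyl member, 23.5 kcal/mol. As for the size of the gap, the blind forecast of 1.5 kcal/mol for the gap by which the 3-cyanophenyl member would lie below the other, both barriers taken in electronic energy above the separated molecules at ωB97M-V/def2-TZVP//B3LYP-D3(BJ)/def2-SVP in the gas phase, came out 4.4 kcal/mol too large. In the calculation, the barrier in electronic energy above the separated molecules at ωB97M-V/def2-TZVP//B3LYP-D3(BJ)/def2-SVP in the gas phase of the 3-cyanophenyl member lies 2.9 kcal/mol above that of the 2-chlorophenyl member.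

Now look inside the two transition states. The bond orders are of Wiberg's kind, in the IAO basis, at B3LYP-D3(BJ)/def2-SVP. The group stands on C2. Look at H5-C2 and H5-C5 now: H5-C5 and H5-C2 are about equally far along at the transition state of the 2-chlorophenyl member, and H5-C5 and H5-C2 are about equally far along at the transition state of the 3-cyanophenyl member. What about the bonds around H9? Here H9-O7 and O9-H9 are about equally far along at the transition state of the 2-chlorophenyl member, and H9-O7 and O9-H9 are about equally far along at the transition state of the 3-cyanophenyl member. Across the two hydrogens of the 3-cyanophenyl member, H5-C2 and O9-H9 are about equally far along at the transition state of the 3-cyanophenyl member.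

Set the members side by side and the two members are about the same in the mean share of their change in bond order that the four forming and breaking bonds have made, the share of its change in bond order that H5-C2 has made, the share of its change in bond order that H9-O7 has made, the share of its change in bond order that H5-C5 has made, the share of its change in bond order that O9-H9 has made and the synchronicity, all at the transition state. Where on the path do the saddle points stand? The transition state is central in both members.

Where does the step end? The reaction energy in electronic energy between the separate, relaxed molecules of the two sides at ωB97M-V/def2-TZVP//B3LYP-D3(BJ)/def2-SVP in the gas phase for the 3-cyanophenyl member, -3.9 kcal/mol, is higher than that for the 2-chlorophenyl member, -7.3 kcal/mol.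

And how far does the picture hang on the level? The barrier in electronic energy above the separated molecules at B3LYP-D3(BJ)/def2-SVP in the gas phase for the 2-chlorophenyl member, 14.0 kcal/mol, is lower than that for the 3-cyanophenyl member, 17.3 kcal/mol.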